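`CC1(C)[CH:7]=[CH:6][CH:3]=[CH:9]1.C[C:8](c1ccccc1)=[S:5]`

Two bonds have to be made, C7-C8 and C9-S5, in `CC1(C)[CH:7]=[CH:6][CH:3]=[CH:9]1.C[C:8](c1ccccc1)=[S:5]>>CC1(C)[C@@H:7]2[CH:6]=[CH:3][C@H:9]1[S:5][C@@:8]2(C)c1ccccc1`. C8-S5 drops to a single bond, C7-C6 and C3-C9 each drop to a single bond, and C6-C3 rises to a double bond. C7 and C9 are the two ends of the diene, both bonded to the ring carbon that carries the two methyl groups, and C8 carries a methyl and a phenyl group.

The step drawn here, read from left to right, is a hetero-Diels-Alder reaction of a diene with a thiocarbonyl compound.

The transition state is endo, with phenyl as the reference group, and its reacting atoms form a ring of six atoms. Anyone planning this step wants a number for the barrier. How high is it? Which kind of energy goes into that number, and where does the count start?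

The setting, unless another is named: electronic energy, ωB97M-V/def2-TZVP//B3LYP-D3(BJ)/def2-SVP, the gas phase, with a barrier measured from the separated molecules. The calculation finds a 14.2 kcal/mol barrier in electronic energy above the separated molecules at ωB97M-V/def2-TZVP//B3LYP-D3(BJ)/def2-SVP in the gas phase.

Now go up the ladder of energies, one rung at a time. The next rung is a 15.6 kcal/mol barrier in electronic energy with zero-point energy above the separated molecules at ωB97M-V/def2-TZVP//B3LYP-D3(BJ)/def2-SVP in the gas phase. Enthalpy comes after that, as a 15.0 kcal/mol barrier in enthalpy above the separated molecules at ωB97M-V/def2-TZVP//B3LYP-D3(BJ)/def2-SVP in the gas phase. The rung after it is a 29.5 kcal/mol barrier in free energy (harmonic, 1 atm) above the separated molecules at ωB97M-V/def2-TZVP//B3LYP-D3(BJ)/def2-SVP in the gas phase. A different treatment of the soft vibrations brings a 29.9 kcal/mol barrier in free energy (low modes after Grimme, 1 atm) above the separated molecules at ωB97M-V/def2-TZVP//B3LYP-D3(BJ)/def2-SVP in the gas phase.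

The standard state of a free energy is the agreed reference condition for each species, and for dissolved molecules that condition is a fixed concentration. On that footing the ladder ends with a 28.0 kcal/mol barrier in free energy (low modes after Grimme, 1 M) above the separated molecules at ωB97M-V/def2-TZVP//B3LYP-D3(BJ)/def2-SVP in the gas phase.

Every barrier up to here starts from the separated molecules. The two partners can also meet in a complex, and that is a starting point of its own. Counting from there, the calculation has a 19.5 kcal/mol barrier in electronic energy above the complex of the two partners at ωB97M-V/def2-TZVP//B3LYP-D3(BJ)/def2-SVP in the gas phase. The matching free-energy figure is a 22.3 kcal/mol barrier in free energy (low modes after Grimme, 1 M) above the complex of the two partners at ωB97M-V/def2-TZVP//B3LYP-D3(BJ)/def2-SVP in the gas phase. At the geometry level, counted from the complex of the two partners the barrier in electronic energy at B3LYP-D3(BJ)/def2-SVP in the gas phase is 7.5 kcal/mol higher than counted from the separated molecules. Keep basis-set superposition in mind: with a double-zeta basis, partners that sit close use each other's basis functions, so the complex and the saddle point both come out a few kcal/mol too low relative to the separated molecules.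

Where does the step lead?

The step has a -11.0 kcal/mol reaction energy in electronic energy between the minima at the two ends of the path at B3LYP-D3(BJ)/def2-SVP in the gas phase.

It also has a -16.9 kcal/mol reaction energy in electronic energy between the minima at the two ends of the path at ωB97M-V/def2-TZVP//B3LYP-D3(BJ)/def2-SVP in the gas phase.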